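You start from the reaction as drawn: `CC[C:1](=[CH2:5])[CH:4]=[O:9].C1C[CH:7]=[CH:2]O1>>CC[C:1]1=[CH:4][O:9][C@@H:2]2OCC[C@@H:7]2[CH2:5]1`. What sits at the reacting atoms? In the first molecule, `[CH2:5]=[C:1]([CH:4]=[O:9])CC`, C1 carries an ethyl group and is double-bonded to the methylene end, C5. C1 also carries the aldehyde group, with C4 as its carbon and O9 as its oxygen. In the second molecule, `[CH:7]1=[CH:2]OCC1`, a five-membered ring holds one oxygen and the double bond C7-C2. You can see that C2 is bonded to the ring oxygen and C7 to a ring methylene group, and that each carries one hydrogen. The step drawn here, read from left to right, is a hetero-Diels-Alder reaction of a heterodiene with an alkene. Which bonds change? Two bonds form: C5-C7 and O9-C2. C5-C1, C4-O9 and C7-C2 each drop to a single bond, and C1-C4 rises to a double bond. What is new in the product, `CC[C:1]1=[CH:4][O:9][C@@H:2]2OCC[C@@H:7]2[CH2:5]1`? It has a new six-membered ring, which holds O9 and shares C7-C2 with the five-membered ring. C2 now bears two oxygens, and C7 bears C5. B3LYP-D3(BJ)/def2-SVP, gas phase, for energies, geometries and harmonic frequencies alike; in this class two molecules meet at the saddle point, and both barriers count from the separated molecules. The transition state computed for this step is the exo one; the endo one lies lower in energy. At absolute zero the vibrations still hold energy, the zero-point energy; its change up to the saddle point corrects the electronic barrier. This step's barrier goes from 14.7 kcal/mol in electronic energy to 16.5 kcal/mol with zero-point energy: by +1.8 kcal/mol. 153 of this class's steps give a median correction of +1.7 kcal/mol; their middle four fifths span +1.4 kcal/mol to +2.0 kcal/mol; the step told here lies inside that range. For a further step of the class: its electronic barrier plus 1.7 kcal/mol, margin 0.3 kcal/mol: enough in at least four of five counted steps. Here: 14.7 kcal/mol plus 1.7 kcal/mol makes 16.4 kcal/mol, against 16.5 kcal/mol computed: 0.1 kcal/mol apart, inside the margin. With the geometries unchanged, a better level, ωB97M-V/def2-TZVP, gives this step an electronic barrier of 22.5 kcal/mol.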